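The forecaster could see a drawing and could read which bonds change, and it knew the level and the medium. It could see no number of the calculation. What lay before it was a single step. The step runs `CC/[CH:2]=[CH:1]/[CH2:3][B:4](F)F>>CC[C@@H:2]([CH:1]=[CH2:3])[B:4](F)F`.

The step drawn here, read from left to right, is a 1,3-borotropic shift of an allylboron compound.

What does the drawing say? On the left, C3 is a methylene carbon bearing B4, and B4 carries two fluorine atoms. C1 and C2 share the double bond, and an ethyl group stands on C2. On the right, B4-C2 forms and B4-C3 breaks, while C3-C1 rises to a double bond and C1-C2 drops to a single bond.

How hard should this shift be? The forecaster pictured the empty orbital on boron bridging C2 and C3. It reasoned that lone pairs on the two fluorine atoms would blunt the Lewis acidity of boron and weaken that bridge. That should push the barrier up, while the allyl framework should hold the boron close and keep the barrier in check.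

Where should the transition state stand? The forecaster expected a mildly endergonic step, since a secondary carbon-boron bond and a terminal alkene should be less stable than a primary one and an internal alkene. It reasoned that this would tip the transition state a little toward the product. The forming bond should then be somewhat shorter than the breaking one, and both should stay long. The forecaster concluded that the transition state would be central. From this the forecaster inferred one figure for the barrier and one for each of the two lengths.

What does the energy look like? The level is ωB97X-D/def2-TZVP//B3LYP-D3(BJ)/def2-SVP in the gas phase, the energies are given in free energy (harmonic, 1 M) and a barrier is counted from the minimum at the reactant end of the path, unless something else is named. Between the two ends, the calculation has a 3.8 kcal/mol reaction energy at ωB97X-D/def2-TZVP//B3LYP-D3(BJ)/def2-SVP in the gas phase, in free energy (harmonic, 1 M), between the minima at the two ends of the path. Then comes the climb to the saddle point. In the calculation, keeping the structures of the saddle point and of the minima on both sides as B3LYP-D3(BJ)/def2-SVP gave them, the barrier in free energy (harmonic, 1 M) above the minimum at the reactant end of the path in the gas phase is 33.5 kcal/mol at B3LYP-D3(BJ)/def2-SVP, 30.6 kcal/mol at M06-2X/6-311+G(d,p), 31.1 kcal/mol at PBE0-D3(BJ)/def2-TZVP, 31.1 kcal/mol at ωB97X-D/def2-SVP and 33.9 kcal/mol at ωB97X-D/def2-TZVP.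

The blind forecast of 21.0 kcal/mol for the barrier in free energy (harmonic, 1 M) above the minimum at the reactant end of the path at ωB97X-D/def2-TZVP//B3LYP-D3(BJ)/def2-SVP in the gas phase proved 12.9 kcal/mol too low.

What of the geometry? On the forming side, the optimised structures show B4-C2 at 1.57 Å at the product end of the path, and also B4-C2 at 1.80 Å at the transition state.

The forecast of 2.10 Å for B4-C2 proved 0.30 Å too long.

On the breaking side, the computed path has B4-C3 at 1.57 Å at the reactant end of the path, and also B4-C3 at 1.85 Å at the transition state.

The forecast of 2.20 Å for B4-C3 proved 0.35 Å too long.

B4-C3 at the transition state, 1.85 Å, is longer than B4-C2, 1.80 Å.

What do the electrons do? The charges are IAO charges and the bond orders are of Wiberg's kind, in the IAO basis, at B3LYP-D3(BJ)/def2-SVP. The two bonds to boron stand at a bond order of 0.55 for B4-C2 at the transition state and a bond order of 0.53 for B4-C3. The two carbon-carbon bonds of the allyl unit show a bond order of 1.30 for C3-C1 and a bond order of 1.26 for C1-C2. On boron itself, the calculation finds 0.74 e on B4 at the reactant end of the path, against 0.66 e on B4 at the transition state. The carbon that boron leaves has -0.44 e on C3 at the reactant end of the path, against -0.36 e on C3 at the transition state. The carbon that receives boron has -0.13 e on C2 at the reactant end of the path, against -0.21 e on C2 at the transition state.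

What remains is the look of the transition state. The path runs in one stage. B4-C2 has made 57% of its change in bond order at the transition state, and B4-C3 has made 47% of its change in bond order. On average the two forming and breaking bonds stand at 52% of their change in bond order.

The blind forecast that the transition state would be central holds: the transition state is central.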